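Look at the board, everyone: `C[Si](C)(C)C[C@@:8]1(F)[CH:5]=[CH:1][C:7]1=O>>C[Si](C)(C)C/[C:8](F)=[CH:5]/[CH:1]=[C:7]=O`. The forecaster thought of C8 straight away. That carbon carries the fluorine and the trimethylsilylmethyl group, and it is bonded to C7, the carbonyl carbon of the four-membered ring. As drawn, from left to right, this step is an electrocyclic ring opening of a cyclobutenone to a vinylketene. Read the drawing with me. C7-C8 breaks, C7-C1 rises to a double bond, C5-C8 rises to a double bond, and C1-C5 drops to a single bond.

What did the forecaster make of C8? It inferred from the drawn product that the fluorine would rotate inward and the trimethylsilylmethyl group outward. The forecaster argued that a fluorine should prefer to turn outward, because inward rotation would force its filled orbitals into a repulsive mix with the end of the breaking bond. The forecaster reasoned that this path should carry a penalty on top of the intrinsic barrier. It reasoned that the carbonyl should stabilise the ketene and the partly broken bond, and that this should temper the intrinsic barrier. It thought the silicon in the outward group might give some help at C8 and offset a little of the penalty. It concluded that the barrier should lie noticeably above that of the unsubstituted ring, and it put a figure on that.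

And the transition state? The forecaster pictured these openings as fairly synchronous. It assumed that C7-C8 would be stretched beyond a normal single bond, and it assumed that the new chain would be only partly built. It put a distance on that bond and judged that the transition state would be central.

Now you turn to the calculation. The level is ωB97M-V/def2-TZVP//B3LYP-D3(BJ)/def2-SVP in the gas phase and the energies are given in electronic energy, unless something else is named; a barrier is counted from the minimum at the reactant end of the path. Between the two ends of the path, the calculation gives a -5.3 kcal/mol reaction energy in electronic energy between the minima at the two ends of the path at ωB97M-V/def2-TZVP//B3LYP-D3(BJ)/def2-SVP in the gas phase. How high is the pass between them? The climb comes out as a 35.8 kcal/mol barrier in electronic energy above the minimum at the reactant end of the path at ωB97M-V/def2-TZVP//B3LYP-D3(BJ)/def2-SVP in the gas phase. The blind forecast of 32.0 kcal/mol for the barrier in electronic energy above the minimum at the reactant end of the path at ωB97M-V/def2-TZVP//B3LYP-D3(BJ)/def2-SVP in the gas phase was 3.8 kcal/mol too low.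

Next, look at the bond that breaks. The optimised reactant has a C7-C8 distance of 1.57 Å at the reactant end of the path, and the saddle region gives a C7-C8 distance of 2.10 Å at the transition state. The forecast of 2.10 Å for C7-C8 was exactly right, which counts as a hit.

How far has each bond travelled by then? You need one convention for that: the bond orders are of Wiberg's kind, in the IAO basis and the charges are IAO charges, at B3LYP-D3(BJ)/def2-SVP. What about the two carbons of the breaking bond? C7 has 0.35 e on C7 at the reactant end of the path and 0.37 e on C7 at the transition state. C8 has 0.27 e on C8 at the reactant end of the path and 0.23 e on C8 at the transition state. The calculated structure at the top of the pass has a bond order of 0.41 for C7-C8. C7-C8 has covered 58% of the way to its product bond order. The other three bonds show a bond order of 1.34 for C7-C1, a bond order of 1.28 for C5-C8 and a bond order of 1.42 for C1-C5. Along the path the bonds change in one stage. Finally, where does the transition state lie on the path? The blind forecast that the transition state would be central holds: the transition state is central.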